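Student: For `C1CC1[N+:4](=[CH2:5])[O-:2].C1COC([C:7]#[N:6])O1>>C1COC([C:7]2=[N:6][CH2:5][N:4](C3CC3)[O:2]2)O1`, which bonds have to be made and broken, and what barrier does this step have?

Tutor: Two bonds have to be made, C5-N6 and O2-C7, and no pair of atoms joined in the reactants comes apart, so nothing is broken outright; C5-N4 drops to a single bond and N6-C7 drops to a double bond. As drawn, from left to right, this step is a 1,3-dipolar cycloaddition of a nitrone to a nitrile.

Take the partners one at a time. The nitrone, `[CH2:5]=[N+:4]([O-:2])C1CC1`, offers a chain of three atoms: C5, N4 and O2. C5 is a methylene end, carrying two hydrogens and double-bonded to N4. N4 carries the formal positive charge and has a cyclopropyl ring as its third substituent. O2 is bonded to N4 alone and carries the formal negative charge.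

The nitrile, `[N:6]#[C:7]C1OCCO1`, has a cyano group, with C7 triple-bonded to N6. N6 bears nothing else. C7 is attached to a ring carbon that stands between the two oxygens of a five-membered ring, and that ring carbon also carries one hydrogen. Neither this ring nor the cyclopropyl ring holds a bond that changes.

The pairing is plain from the new bonds: the methylene end C5 bonds to the nitrogen N6, and the oxygen end O2 bonds to the carbon C7. At the saddle point the reacting atoms O2, N4, C5, N6 and C7 form a ring of five atoms.

The product has a new five-membered ring, closed by C5-N6 and O2-C7. C5 now bears two nitrogens, C7 bears O2 and the ring with two oxygens, and the formal charges are gone.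

Electronic energies in the gas phase, barriers from the separated molecules; both levels on geometries from B3LYP-D3(BJ)/def2-SVP. 11.3 kcal/mol at M06-2X/def2-TZVP, 10.0 kcal/mol at ωB97M-V/def2-TZVP: this step's barrier moves by -1.3 kcal/mol between the two. The 49 steps of its class computed alike show -1.3 kcal/mol in the median for that change, eight of ten between -1.9 kcal/mol and -0.8 kcal/mol: this step lies inside that span. The barrier at M06-2X/def2-TZVP with the class's median added came within 0.6 kcal/mol of the barrier at ωB97M-V/def2-TZVP in eight of ten or more of these steps: allow for as much on a next step of the class. For this step the sum is 10.0 kcal/mol and the barrier at ωB97M-V/def2-TZVP 10.0 kcal/mol: 0.0 kcal/mol apart, within the allowance; without the median added the miss is 1.3 kcal/mol; this step is one of the 49 steps counted.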